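We start with the ring in which the bonds change, and for that we put the whole step on the board: `CS(=O)(=O)[N:8]=[N+:5]=[N-:1].C=[C:6]=[CH2:3]>>C=[C:6]1[N:8](S(C)(=O)=O)[N:5]=[N:1][CH2:3]1`. At the saddle point the reacting atoms N8, N5, N1, C3 and C6 form a ring of five atoms. The step drawn here, read from left to right, is a 1,3-dipolar cycloaddition of an azide to an alkene.

Let us read the two partners. In `CS(=O)(=O)[N:8]=[N+:5]=[N-:1]` the nitrogen N8 carries the methylsulfonyl group and stands at one end of the chain of three nitrogens, with N1 at the other end. In `C=[C:6]=[CH2:3]` we have C6 as the central carbon and C3 as one of the two methylene ends. Two bonds form, N8-C6 and N1-C3. C6-C3 drops to a single bond, and N8-N5 drops to a single bond too. The remaining methylene end stays on C6 as a double bond outside the ring, and that gives us `C=C1CN=NN1S(C)(=O)=O`.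

The saddle point and the minima on both sides are optimised at B3LYP-D3(BJ)/def2-SVP in the gas phase. Every other level here is a single point on those structures. So we have open questions. How high is the barrier on this set of structures? How far does that number differ from level to level, and how far does the reaction energy?

Unless something else is named, an energy here is an electronic energy at B3LYP-D3(BJ)/def2-SVP in the gas phase and a barrier is counted from the separated molecules. Our reference number is a barrier of 14.3 kcal/mol in electronic energy above the separated molecules at B3LYP-D3(BJ)/def2-SVP in the gas phase. Beside it we write a reaction energy of -39.8 kcal/mol in electronic energy between the separate, relaxed molecules of the two sides at B3LYP-D3(BJ)/def2-SVP in the gas phase.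

Now we go through the single points, one functional after another, and one basis set after another where a functional appears twice. The opening entry on our board is a barrier of 19.2 kcal/mol in electronic energy above the separated molecules at B3LYP/6-31G(d)//B3LYP-D3(BJ)/def2-SVP in the gas phase. Its companion is a reaction energy of -34.0 kcal/mol in electronic energy between the separate, relaxed molecules of the two sides at B3LYP/6-31G(d)//B3LYP-D3(BJ)/def2-SVP in the gas phase. What is the shift against our reference? We note that from B3LYP-D3(BJ)/def2-SVP to B3LYP/6-31G(d)//B3LYP-D3(BJ)/def2-SVP the barrier, counted from the separated molecules, rises by 4.9 kcal/mol; both barriers are in electronic energy in the gas phase.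

The next name brings a barrier of 17.8 kcal/mol in electronic energy above the separated molecules at PBE0-D3(BJ)/def2-TZVP//B3LYP-D3(BJ)/def2-SVP in the gas phase. Under it we put a reaction energy of -41.0 kcal/mol in electronic energy between the separate, relaxed molecules of the two sides at PBE0-D3(BJ)/def2-TZVP//B3LYP-D3(BJ)/def2-SVP in the gas phase. And the shift? Here, from B3LYP-D3(BJ)/def2-SVP to PBE0-D3(BJ)/def2-TZVP//B3LYP-D3(BJ)/def2-SVP the barrier, counted from the separated molecules, rises by 3.5 kcal/mol; both barriers are in electronic energy in the gas phase.

Then comes a pair of levels that share a functional and differ in basis set. The first of the pair offers a barrier of 18.4 kcal/mol in electronic energy above the separated molecules at M06-2X/6-31G(d)//B3LYP-D3(BJ)/def2-SVP in the gas phase, and we pair that with a reaction energy of -45.0 kcal/mol in electronic energy between the separate, relaxed molecules of the two sides at M06-2X/6-31G(d)//B3LYP-D3(BJ)/def2-SVP in the gas phase. For its shift, from B3LYP-D3(BJ)/def2-SVP to M06-2X/6-31G(d)//B3LYP-D3(BJ)/def2-SVP the barrier, counted from the separated molecules, rises by 4.1 kcal/mol; both barriers are in electronic energy in the gas phase.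

The second of the pair offers a barrier of 19.9 kcal/mol in electronic energy above the separated molecules at M06-2X/6-311+G(d,p)//B3LYP-D3(BJ)/def2-SVP in the gas phase, and next to it goes a reaction energy of -41.6 kcal/mol in electronic energy between the separate, relaxed molecules of the two sides at M06-2X/6-311+G(d,p)//B3LYP-D3(BJ)/def2-SVP in the gas phase. Again we ask for the shift, and from B3LYP-D3(BJ)/def2-SVP to M06-2X/6-311+G(d,p)//B3LYP-D3(BJ)/def2-SVP the barrier, counted from the separated molecules, rises by 5.6 kcal/mol; both barriers are in electronic energy in the gas phase.

One name remains on our list. It contributes a barrier of 19.7 kcal/mol in electronic energy above the separated molecules at ωB97X-D/6-311+G(d,p)//B3LYP-D3(BJ)/def2-SVP in the gas phase, and with it a reaction energy of -41.7 kcal/mol in electronic energy between the separate, relaxed molecules of the two sides at ωB97X-D/6-311+G(d,p)//B3LYP-D3(BJ)/def2-SVP in the gas phase. We close the column with its shift: from B3LYP-D3(BJ)/def2-SVP to ωB97X-D/6-311+G(d,p)//B3LYP-D3(BJ)/def2-SVP the barrier, counted from the separated molecules, rises by 5.4 kcal/mol; both barriers are in electronic energy in the gas phase.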